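What has to happen at the labelled atoms in `C/C(c1ccco1)=[C:4]1/[CH2:3][C:6](=O)[O:2]1>>CC(c1ccco1)=[C:4]=[CH2:3].O=[C:6]=[O:2]`, what barrier does this step carry in two kinds of calculation, and what does that say for a next step of its class?

C3-C6 and O2-C4 have to break, and no bond forms between atoms that were apart. As drawn, from left to right, this step is a loss of carbon dioxide from a 4-alkylidene beta-lactone to an allene.

The reactant holds a four-membered ring in which C4 is bonded to C3 and O2, and C6 to C3 and O2. C3 is a methylene carbon, and O2 is the ring oxygen of the lactone. C6 is the carbonyl carbon and bears a second, exocyclic oxygen. C4 bears an exocyclic double bond to a carbon that carries a methyl group and a furan ring, attached through the furan carbon next to its oxygen.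

In the products, C3-C4 rises to a double bond, and C4 now bears two double bonds, making the allene with C3 as its methylene end. C6-O2 rises to a double bond, and C6 departs as the carbon of carbon dioxide.

Barriers from the reactant at its lowest located minimum, in electronic energy, in the gas phase, on geometries optimised at B3LYP-D3(BJ)/def2-SVP. This step's barrier reads 49.5 kcal/mol at B3LYP-D3(BJ)/def2-SVP and 53.0 kcal/mol at ωB97M-V/def2-TZVP, a move by +3.5 kcal/mol. Among the 62 steps of its class computed alike the median move is +3.9 kcal/mol; between +3.3 kcal/mol and +4.5 kcal/mol lie eight of ten: this step lies inside that span. Take the barrier at B3LYP-D3(BJ)/def2-SVP of a next step computed alike and add the median of its class; the barrier at ωB97M-V/def2-TZVP should lie within 0.6 kcal/mol of that: in eight of ten cases or more a counted step stayed within the allowance. With no median added, this step's two barriers, 49.5 kcal/mol and 53.0 kcal/mol, are 3.5 kcal/mol apart; adding the median gives 53.4 kcal/mol and leaves 0.4 kcal/mol: within the allowance. This step belongs to the 62 steps counted.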